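`C/[N:3]=[N+:2](\C)[N-:6]C(=O)C(F)(F)F.N#CC[C:5]#[CH:9]`

How does this reaction run, bond by bond, and how high is its barrier?

Start from the ring of five reacting atoms at the saddle point, N3, N2, N6, C9 and C5, which come from the two molecules of the reaction as drawn: `C/[N:3]=[N+:2](\C)[N-:6]C(=O)C(F)(F)F.N#CC[C:5]#[CH:9]>>C[N:3]1[N:2](C)[N:6](C(=O)C(F)(F)F)[CH:9]=[C:5]1CC#N`. As drawn, from left to right, this step is a 1,3-dipolar cycloaddition of an azimine to an alkyne.

The azimine is `C/[N:3]=[N+:2](\C)[N-:6]C(=O)C(F)(F)F`, an open chain of three nitrogens, N3, N2 and N6. N3 carries a methyl group and is joined to N2 by a double bond. N2, the middle atom of the chain, carries the second methyl group and the formal positive charge. N6 is joined to N2 by a single bond, carries the formal negative charge and bears a trifluoroacetyl group, a carbonyl carbon that holds a trifluoromethyl group. The alkyne is `[CH:9]#[C:5]CC#N`, with its triple bond between C5 and C9. C9 is the terminal carbon and bears one hydrogen. C5 bears a methylene group, and that methylene carries a cyano group.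

The two ends of the chain, N3 and N6, are the atoms that bond to the two alkyne carbons. N3-C5 forms, joining the methyl-bearing end of the chain to the substituted alkyne carbon. N6-C9 forms, joining the acylated end of the chain to the terminal carbon. In the same step N3-N2 drops to a single bond, and C5-C9 drops from a triple to a double bond. The carbonyl group and the cyano group are drawn unchanged on both sides.

What is new in the product, `C[N:3]1[C:5](CC#N)=[CH:9][N:6](C(=O)C(F)(F)F)[N:2]1C`, is a five-membered ring of three nitrogens and two carbons, closed by those two new bonds and holding a carbon-carbon double bond. N3 now bears three single bonds, and the formal charges on N2 and N6 are gone.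

B3LYP-D3(BJ)/def2-SVP for energies, geometries and harmonic frequencies alike, ideal gases at 298.15 K and 1 atm each; in this class two molecules meet at the saddle point, and barriers count from the separated molecules. Added here are the changes in zero-point energy and thermal enthalpy and the entropy term, which is minus the temperature times the change in entropy. 4.6 kcal/mol in electronic energy, 19.4 kcal/mol in free energy: a correction of +14.8 kcal/mol. By itself the entropy term is +14.2 kcal/mol: two molecules that moved freely are one unit at the saddle point, and that motion is now vibration. Four in five of 338 counted reactions of the class show a correction from +12.1 kcal/mol to +14.7 kcal/mol, median +13.7 kcal/mol; here it lies over that range. A margin of 1.6 kcal/mol around the electronic barrier plus 13.7 kcal/mol took in at least four in five of these reactions: keep it for a further reaction. For this reaction the sum is 18.3 kcal/mol, the computed barrier 19.4 kcal/mol: a gap of 1.1 kcal/mol, inside the margin; the margin is the longer of that range's two sides from the median, so a reaction beyond the end nearer the median can still lie inside it.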